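What does it cost an aryl radical to close a ring onto the allyl group next door? The step as drawn: `c1(c([c:3]cc(c1)C1CC1)OC[CH:2]=[CH2:4])NS(=O)(c1cc(Br)ccc1O)=O>>c1(cc(c[c:3]2c1OC[CH:2][CH2:4]2)C1CC1)NS(=O)(=O)c1cc(Br)ccc1O`. In kind, the step is an attack of an aryl radical on an allyl group that makes a six-membered ring.

Read the drawing. The radical centre is C3, a carbon of the central benzene ring. The ring carbon next to C3 carries the oxygen, and the oxygen carries a methylene group, then C2, then C4 at the terminus of the allyl group. On the other side of the oxygen-bearing carbon sits the sulfonamide nitrogen. The cyclopropyl group stands on the same ring, with one ring carbon between it and C3. The sulfur links that nitrogen to a second benzene ring, which bears a bromine and a hydroxyl group.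

One bond forms, C4-C3, and nothing drawn breaks. C4-C2 becomes single, and the unpaired electron sits on C2 in the product.

Two things are open. How close do C3 and C4 have to come at the transition state? And how much has the double bond stretched there?

The computed structure has C4-C3 measuring 2.32 Å in the transition structure, with C4-C2 at 1.34 Å in the transition state. Beside that stand C4-C2 at 1.32 Å in the path's first minimum and C4-C2 at 1.48 Å at the path's end. The new bond comes out as C4-C3 at 1.51 Å at the product end.

Now the cost. One note on the energies: counting starts at the starting minimum, with gas-phase free energy (1 atm, 298 K, low modes after Grimme). Both energies and geometries come from OrbMol v2 (a neural network potential).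

Closing the ring takes a 7.7 kcal/mol barrier. And where does the step finish? The calculation puts it at a -38.1 kcal/mol reaction energy, between the two end minima. The barrier comes from a single starting conformer. The potential was built to copy ωB97M-V with def2-TZVPD.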